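`C[C:2]1=[N+:1]([O-:9])CCC1.CC[C:4]#[C:7]C>>CC[C:4]1=[C:7](C)[O:9][N:1]2CCC[C@@:2]21C`

`C[C:2]1=[N+:1]([O-:9])CCC1.CO[C:4]#[C:7]C>>CO[C:4]1=[C:7](C)[O:9][N:1]2CCC[C@:2]21C`

The pair shown is made of two reactions of a single class: each time, from left to right as drawn, a 1,3-dipolar cycloaddition of a nitrone to an alkyne.

One group is changed between the two: the ethyl member carries an ethyl group on C4 of the alkyne, and the methoxy member carries a methoxy group, bonded to C4 through its oxygen. On the left-hand side of each reaction stand two molecules. One is a nitrone, whose five-membered ring holds the C2-N1 double bond, with a methyl group on C2 and O9 on N1. The other is an alkyne, whose C4-C7 triple bond has the changed group on C4 and a methyl group on C7. On the right-hand side stands one molecule with two five-membered rings that share the C2-N1 bond. The new ring is made of C2, C4, C7, O9 and N1. Two bonds form, C2-C4 and O9-C7. C2-N1 drops to a single bond, and C4-C7 is a double bond on the right-hand side. The formal positive charge on N1 and the formal negative charge on O9 are gone. No link between two atoms is lost. On both sides the changed group sits directly on C4, an atom whose bonds change; on the right-hand side, C4 stands in the new ring between C2 and C7.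

Lower means further towards the negative; at 1.0 kcal/mol or less apart, two reaction energies are too close to call; what is compared throughout is the electronic reaction energy at B3LYP-D3(BJ)/def2-SVP; reactants and products keep their gas-phase structures, and the solvent model is applied to these in a single-point calculation; either member's reaction energy is a difference between the separate, relaxed molecules of the two sides: right-hand side less left-hand side.

In the gas phase, -43.8 kcal/mol is computed as the reaction energy of the ethyl member, -48.9 kcal/mol as that of the methoxy member: a difference of 5.1 kcal/mol, and the methoxy member lies lower.

In a conductor-like polarizable continuum model of acetonitrile the ethyl member shows a reaction energy of -38.5 kcal/mol, the methoxy member one of -43.5 kcal/mol; the methoxy member's reaction energy is the lower of the two, by 5.0 kcal/mol.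

On paper, the methoxy member's reaction forwards and the ethyl member's backwards add up to an exchange, whose energy is the methoxy member's reaction energy less the ethyl member's.

On going from the gas phase to the conductor-like model of acetonitrile the reaction energy of the ethyl member shifts by +5.3 kcal/mol, the one of the methoxy member by +5.4 kcal/mol; with its sign, the difference is -5.1 kcal/mol before and -5.0 kcal/mol after the change, 0.1 kcal/mol apart.

For 482 counted pairs from 461 reactions of the class, the median sizes are 5.3 kcal/mol for the shift of a reaction energy and 0.4 kcal/mol for the change of a difference; in eight pairs out of ten the change stays at 0.9 kcal/mol or less; for the 315 pairs that can be ranked in the gas phase, the ranking in the conductor-like model of acetonitrile is the same in 285, reversed in none and too close to call in 30; this pair was itself counted for the class.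

On a further pair from this class, no correction is applied: the difference in the gas phase is taken over in the conductor-like model of acetonitrile, and eight times out of ten that misses by 0.9 kcal/mol or less; the ranking is kept in 285 of 315 ranked pairs; single reaction energies are shifted at least twice as much, 5.3 kcal/mol against 0.4 kcal/mol in the median; agreement between the two settings is counted; the accuracy of the continuum model is a separate matter.

For this pair the rule is off by 0.1 kcal/mol, a miss within the 0.9 kcal/mol that covers eight pairs in ten; in the gas phase as in the conductor-like model of acetonitrile, the lower reaction energy belongs to the methoxy member.

How often such an estimate holds was counted on some computed cases of the class; for further cases it may hold less often.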